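Student: How high is the barrier when carbon dioxide takes the alkynyl group and the hydrogen from this imine, and what does the saddle point look like?

Let us begin with what the forecaster could see, and what not. It saw the two reactants, `O=[C:3]=[O:4]` and `C#[C:9]/[C:1](CC)=[N:6]\[H]`, the two products, `C#[C:9][C:3](=O)[OH:4]` and `CC[C:1]#[N:6]`, and the list of bonds that change. It saw no number of the calculation at all. The whole step reads `O=[C:3]=[O:4].C#[C:9]/[C:1](CC)=[N:6]\[H]>>C#[C:9][C:3](=O)[OH:4].CC[C:1]#[N:6]`. From the drawings alone anyone can say this: C3-C9 forms and O4-H6 forms, while C1-C9 breaks and N6-H6 breaks. In the imine C1 carries an ethyl group, the alkynyl carbon C9 and the doubly bonded nitrogen N6, which bears H6. In the products C1 and N6 share a triple bond, and C3 carries both C9 and the hydroxyl group made of O4 and the former H6. The reacting atoms H6, N6, C1, C9, C3 and O4 form a ring of six atoms at the transition state.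

Now the forecast. The forecaster expected a high barrier for three reasons. It reasoned that a strong bond from C1 to C9 would have to be given up. It thought that carbon dioxide would have to bend a good deal. It argued that the migrating carbon should bond in a directional manner, though it thought that the neighbouring pi system might help it bridge C1 and C3. The forecaster pictured C9 sitting between C1 and C3 at the saddle point, and it guessed a stretched new carbon-carbon contact from that. On the hydrogen, the forecaster reasoned that O4 would become basic as C9 attacks C3, so that H6 should sit roughly in the middle between N6 and O4. The forecaster judged the energy balance to be near neutral and expected both new bonds to be partly made, so it guessed a central transition state.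

The saddle point and the energies are the RGD1 data set's: electronic energies at B3LYP-D3/TZVP in the gas phase, each side as the set optimised it, each molecule on its own. The set assigned the saddle point to this reaction with a trained classifier and reports no path followed from it at a DFT level. Bond orders (Wiberg, IAO basis) and IAO charges are ours, at B3LYP-D3(BJ)/def2-SVP on the set's geometries.

We take the carbon skeleton to begin with. The optimised saddle point has a C3-C9 distance of 1.65 Å at the transition state. On that length, the forecast of 1.90 Å for C3-C9 is 0.25 Å longer than the calculated value. The bond that C9 gives up shows a C1-C9 distance of 1.91 Å. The hydrogen comes next, and here the structure has an O4-H6 distance of 1.38 Å. The forecast of 1.30 Å for O4-H6 is 0.08 Å shorter than the calculated value and counts as a hit. Its old partner keeps an N6-H6 distance of 1.14 Å.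

Lengths tell one side of the matter, and bond orders tell how much of each change is done. For the two new bonds, the bond order of C3-C9 at the transition state, 0.72, is larger than that of O4-H6, 0.28. For the two old ones, the bond order of C1-C9 at the transition state, 0.46, is smaller than that of N6-H6, 0.60. Expressed as shares, C3-C9 has made 71% of its change in bond order at the transition state, and C1-C9 has made 57% of its change in bond order. For the hydrogen's two bonds, O4-H6 has made 33% of its change in bond order, and N6-H6 has made 34% of its change in bond order. Within this one picture, at the transition state, C3-C9 is further along than O4-H6, and C1-C9 is further along than N6-H6 at the transition state. Over the whole ring, on average the four forming and breaking bonds stand at 49% of their change in bond order at the transition state. As to where the saddle point stands between the two sides, the blind forecast that the transition state would be central holds: this is a central transition state.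

The energies remain. Between the two sides the calculation finds a reaction energy that comes to 16.2 kcal/mol. At this level the calculation puts the step further uphill than the near-neutral balance that was forecast. For the way back it has a reverse barrier of 40.0 kcal/mol above the separate products. In the forward direction, which is what you asked about, there is a barrier above the separate reactants that comes to 56.1 kcal/mol. For this last quantity, the blind forecast of 62.0 kcal/mol for the barrier lies 5.9 kcal/mol over the calculated value.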